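`Br[c:8]1[cH:4][cH:9]o[cH:6]1.C/[CH:3]=[CH:1]/C#N`

The forecaster pictured a ring closure on seeing the two structures. I retrace that thought, then I go through the answer piece by piece.

I start with what is drawn. One molecule is a five-membered ring with one oxygen atom and a bromine atom on C8. The other is an alkene, C1 and C3, with a cyano group on C1 and a methyl group on C3. In the product, C9-C1 forms and C6-C3 forms. The oxygen atom ends up as a bridge between C6 and C9. I fix the names now: partner A is `Br[c:8]1[cH:4][cH:9]o[cH:6]1`, which bears C4, C6, C8 and C9, and partner B is `C/[CH:3]=[CH:1]/C#N`, which bears C1 and C3.

Now the forecaster's reasoning on the lengths. The forecaster reasoned that the ring compound would give electron density and that the cyano group would pull density out of the alkene. It reasoned that this pull should make the two new bonds unequal. C1 was expected to carry the growing negative character and to bond reluctantly, so C9-C1 should stay the longer contact. C6-C3 was expected to be the shorter one. The forecaster thought that the methyl group on C3 and the bromine atom next to C6 would push back, so that C6-C3 should not get very short either.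

Next its reasoning on the barrier. The forecaster argued that the stabilisation of the five-membered ring would have to be paid for. It thought that the cyano group would help only mildly. The methyl group was expected to slow the approach, and the bromine atom was thought to deactivate the ring a little. The forecaster concluded that the barrier should come out middling for a ring closure of this kind.

Then the position of the saddle point. The forecaster assumed that the reaction would release only a mild amount of energy and that the forming bonds would still be long. It inferred that the saddle point should lie roughly midway along the path.

That is the forecast. I turn to the calculation and take geometry before energy.

The reacting atoms form a ring of six atoms at the saddle point, and the arrangement is exo. I look at the contact to the cyano-bearing carbon. The optimised structure has C9-C1 measuring 2.29 Å at the transition state. The forecast of 2.34 Å for C9-C1 came out 0.05 Å too long, which counts as a hit.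

I move to the other contact, the one to the methyl-bearing carbon. Here I find C6-C3 measuring 1.98 Å. On this second distance, the forecast of 2.20 Å for C6-C3 came out 0.22 Å too long.

Is this a true saddle point? The vibrational analysis shows a single imaginary frequency of 529i cm-1. I also note the course of the path: the path runs in one stage.

Now I need energies, and a convention comes with them. For everything that follows, the level is ωB97M-V/def2-TZVP//B3LYP-D3(BJ)/def2-SVP in the gas phase and the energies are given in electronic energy, unless something else is named; a barrier is counted from the separated molecules. What does it cost to bend the two molecules into shape? In the calculation, the electronic distortion energy of partner B at B3LYP-D3(BJ)/def2-SVP in the gas phase, 16.9 kcal/mol, is smaller than that of partner A, 22.0 kcal/mol. Against this cost stands an electronic interaction energy of -21.3 kcal/mol between the two distorted partners at the transition state at B3LYP-D3(BJ)/def2-SVP in the gas phase. At the geometry level itself I read a barrier in electronic energy above the separated molecules at B3LYP-D3(BJ)/def2-SVP in the gas phase that comes to 17.5 kcal/mol. The refined energy gives a barrier in electronic energy above the separated molecules at ωB97M-V/def2-TZVP//B3LYP-D3(BJ)/def2-SVP in the gas phase that comes to 21.1 kcal/mol. As for the height, the blind forecast of 23.0 kcal/mol for the barrier in electronic energy above the separated molecules at ωB97M-V/def2-TZVP//B3LYP-D3(BJ)/def2-SVP in the gas phase came out 1.9 kcal/mol too high, which counts as a hit.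

What lies on the far side? The product comes with a reaction energy in electronic energy between the separate, relaxed molecules of the two sides at ωB97M-V/def2-TZVP//B3LYP-D3(BJ)/def2-SVP in the gas phase that comes to -14.1 kcal/mol.

One question is left: where along the path does the saddle point sit? I need a measure for that, and by bond order is meant the Wiberg bond order in the IAO basis, by charge the IAO charge, at B3LYP-D3(BJ)/def2-SVP. For the contact at C9, C9-C1 has covered 36% of the way to its product bond order at the transition state. For the contact at C6, C6-C3 has covered 55% of the way to its product bond order. Over both contacts, the two forming bonds have made 45% of their change in bond order on average. The blind forecast that the transition state would be central holds: this is a central transition state.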